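`CC(C)(c1ccc([N+](=O)[O-])cc1)[C:2]#[CH:5].Cl[B:6](Cl)[Cl:7]>>CC(C)(c1ccc([N+](=O)[O-])cc1)/[C:2](=[CH:5]/[Cl:7])[B:6](Cl)Cl`

`CC(C)(c1cccc(Cl)c1)[C:2]#[CH:5].Cl[B:6](Cl)[Cl:7]>>CC(C)(c1cccc(Cl)c1)/[C:2](=[CH:5]/[Cl:7])[B:6](Cl)Cl`

The two reactions drawn here belong to one class: read from left to right, each is a haloboration of an alkyne, boron and the halogen adding to one side over four centres.

What stays the same in both reactions is the reacting end of the alkyne and the boron partner. Each alkyne is a terminal one: C5 carries the hydrogen, and C2 is joined to a quaternary carbon that holds two methyl groups and a benzene ring. The partner is boron trichloride, with B6 bonded to three chlorines, one of them labelled Cl7. The same bonds change in both reactions. C2-B6 forms, C5-Cl7 forms, and B6-Cl7 breaks. C2-C5 is drawn as a triple bond in the alkyne and as a double bond in the product. The other two chlorines stay on B6.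

The difference lies on the benzene ring. The 4-nitrophenyl member has a nitro group para to the quaternary carbon, and the 3-chlorophenyl member has a chlorine meta to it. Neither group stands on an atom whose bonds change, nor on a neighbour of such an atom: the quaternary carbon lies between the ring and C2.

Each product is an alkene with a dichloroboryl group and the quaternary carbon on C2, and with a chlorine and a hydrogen on C5. As drawn, B6 and Cl7 stand cis across the double bond.

The energies at both levels rest on the geometries optimised at B3LYP-D3(BJ)/def2-SVP; both members' barriers are counted from the separated molecules; no lower barrier is named where the two lie within 1.0 kcal/mol; the kind of energy and the medium stay the same throughout: electronic energy, in the gas phase.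

The 4-nitrophenyl member's barrier stands at 14.8 kcal/mol and the 3-chlorophenyl member's at 13.9 kcal/mol at B3LYP-D3(BJ)/def2-SVP; the gap, 0.9 kcal/mol, is too close to call.

The barriers at B3LYP-D3(BJ)/def2-TZVP are 19.9 kcal/mol for the 4-nitrophenyl member and 18.8 kcal/mol for the 3-chlorophenyl member: the two lie 1.1 kcal/mol apart, and the 3-chlorophenyl member has the lower barrier.

With the change of level the 4-nitrophenyl member's barrier moves by +5.1 kcal/mol and the 3-chlorophenyl member's by +4.9 kcal/mol; taken as the 3-chlorophenyl member's barrier less the 4-nitrophenyl member's, the gap is -0.9 kcal/mol at B3LYP-D3(BJ)/def2-SVP and -1.1 kcal/mol at B3LYP-D3(BJ)/def2-TZVP, a move of 0.2 kcal/mol.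

With 52 pairs of 61 reactions of this class counted, 4.3 kcal/mol is the median size of a barrier's move and 0.5 kcal/mol that of a gap's; eight of ten gaps move by 0.9 kcal/mol or less; of the 36 pairs with a called gap at B3LYP-D3(BJ)/def2-SVP the order is the same at B3LYP-D3(BJ)/def2-TZVP for 32, the other way round for none and too close to call for 4; this pair is one of those counted.

For a further pair of this class, the gap at B3LYP-D3(BJ)/def2-SVP carries over to B3LYP-D3(BJ)/def2-TZVP as it is, within 0.9 kcal/mol in eight cases of ten; the barriers themselves move at least twice as far: 4.3 kcal/mol in the median against 0.5 kcal/mol; these numbers leave aside how near either level comes to the truth.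

For this pair the gap's move is 0.2 kcal/mol: within the 0.9 kcal/mol that covers eight cases of ten; and an order that cannot be called at B3LYP-D3(BJ)/def2-SVP is called at B3LYP-D3(BJ)/def2-TZVP: the lower barrier is the 3-chlorophenyl member's.

How often such an estimate holds was counted on some computed cases of the class; for further cases it may hold less often.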